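Bonds to make and break in `Cc1cc(Cl)c[n:8]c1.Clc1ccc([C:7](=[O:2])[O:3][OH:9])cc1>>Cc1cc(Cl)c[n+:8]([O-:9])c1.Clc1ccc([C:7]([OH:2])=[O:3])cc1`: N8-O9 and H9-O2 form, O9-H9 and O9-O3 break.

As drawn, from left to right, this step is an oxidation of a pyridine at nitrogen to its N-oxide by a peracid.

I read the rest off the drawing. The left partner is a six-membered ring with one nitrogen, N8, and it carries a methyl group and a chlorine. The right partner is a peracid on a chlorinated benzene ring. O9 ends up on N8, and the product ring has a positive formal charge on N8 and a negative one on O9. H9 ends up on O2. C7-O2 drops to a single bond. O3-C7 rises to a double bond. Four drawn bonds change, and I have one saddle point to think about.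

What is open? How high is that saddle point? How many different numbers can be called its barrier? Which way does each change in the kind of energy move it?

I fix the convention now: here the level is ωB97M-V/def2-TZVP//B3LYP-D3(BJ)/def2-SVP in the gas phase, energies are told in electronic energy and a barrier is measured from the separated molecules, save where something else is named.

I start from the bare electronic energy. The calculation finds a barrier that comes to 21.3 kcal/mol above the separated molecules, in electronic energy at ωB97M-V/def2-TZVP//B3LYP-D3(BJ)/def2-SVP in the gas phase.

I add the zero-point energy next. My entry is a barrier that comes to 21.0 kcal/mol above the separated molecules, in electronic energy with zero-point energy at ωB97M-V/def2-TZVP//B3LYP-D3(BJ)/def2-SVP in the gas phase. As a shift, going from electronic energy to electronic energy with zero-point energy at B3LYP-D3(BJ)/def2-SVP in the gas phase moves the barrier, counted from the separated molecules, by 0.3 kcal/mol: the two values count as about the same.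

Enthalpy is the next kind. The enthalpy of activation is the enthalpy of the transition state minus the enthalpy of the reactants. I write down a barrier that comes to 21.2 kcal/mol above the separated molecules, in enthalpy at ωB97M-V/def2-TZVP//B3LYP-D3(BJ)/def2-SVP in the gas phase. Looking at the shift, going from electronic energy to enthalpy at B3LYP-D3(BJ)/def2-SVP in the gas phase moves the barrier, counted from the separated molecules, by 0.1 kcal/mol: the two values count as about the same.

I go on to free energy, with every mode harmonic. Here I have a barrier that comes to 31.3 kcal/mol above the separated molecules, in free energy (harmonic, 1 atm) at ωB97M-V/def2-TZVP//B3LYP-D3(BJ)/def2-SVP in the gas phase. Looking at the shift again, going from electronic energy to free energy (harmonic, 1 atm) at B3LYP-D3(BJ)/def2-SVP in the gas phase raises the barrier, counted from the separated molecules, by 10.0 kcal/mol.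

I move to the treatment of the low modes. The saddle point now stands at a barrier that comes to 33.9 kcal/mol above the separated molecules, in free energy (low modes after Grimme, 1 atm) at ωB97M-V/def2-TZVP//B3LYP-D3(BJ)/def2-SVP in the gas phase. For this shift, going from electronic energy to free energy (low modes after Grimme, 1 atm) at B3LYP-D3(BJ)/def2-SVP in the gas phase raises the barrier, counted from the separated molecules, by 12.6 kcal/mol.

The standard state is the last thing I switch. I take the harmonic case again and note a barrier that comes to 29.4 kcal/mol above the separated molecules, in free energy (harmonic, 1 M) at ωB97M-V/def2-TZVP//B3LYP-D3(BJ)/def2-SVP in the gas phase. I take the low-mode case and note a barrier that comes to 32.0 kcal/mol above the separated molecules, in free energy (low modes after Grimme, 1 M) at ωB97M-V/def2-TZVP//B3LYP-D3(BJ)/def2-SVP in the gas phase.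

Where does the step lead? The step has a -27.3 kcal/mol reaction energy between the minima at the two ends of the path, in electronic energy at ωB97M-V/def2-TZVP//B3LYP-D3(BJ)/def2-SVP in the gas phase. The path also has a -30.9 kcal/mol reaction energy between the minima at the two ends of the path, in electronic energy at B3LYP-D3(BJ)/def2-SVP in the gas phase.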